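`Br[c:8]1o[cH:6][cH:1][cH:7]1.C1COC([CH:3]=[O:2])O1`

C8 of the five-membered furan ring carries the bromine atom and stands next to the ring oxygen, while C6, on the other side of that oxygen, carries a hydrogen. The aldehyde carbon C3, double-bonded to O2, sits on the ring carbon between the two oxygens of a five-membered dioxolane ring. The reaction as drawn is `Br[c:8]1o[cH:6][cH:1][cH:7]1.C1COC([CH:3]=[O:2])O1>>Br[C@@:8]12O[C@@H:6]([CH:1]=[CH:7]1)[O:2][C@@H:3]2C1OCCO1`. The step drawn here, read from left to right, is a hetero-Diels-Alder reaction of a diene with a heterodienophile. Two bonds form, C8-C3 and C6-O2. C3-O2 drops to a single bond. C8-C7 and C1-C6 drop to single bonds, and C7-C1 rises to a double bond. In the product the former furan oxygen bridges C8 and C6, and C8 still carries the bromine. At the saddle point the reacting atoms form a ring of six atoms, and the transition state is exo.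

This saddle point and the minima on both sides were optimised at B3LYP-D3(BJ)/def2-SVP, and every other level named below is a single point on those geometries. Here the level is B3LYP-D3(BJ)/def2-SVP in the gas phase, energies are told in electronic energy and a barrier is measured from the separated molecules, save where something else is named. How far does the height of this one saddle point differ from level to level, and what becomes of the reaction energy?

The shifts come in order of functional, and within one functional in order of basis set. In the first single point, going from B3LYP-D3(BJ)/def2-SVP to B3LYP/6-31G(d)//B3LYP-D3(BJ)/def2-SVP, in electronic energy in the gas phase, raises the barrier, counted from the separated molecules, by 7.1 kcal/mol (this shift includes the effect of dropping the dispersion correction). The second has the same basis set as the first: going from B3LYP-D3(BJ)/def2-SVP to B3LYP-D3(BJ)/6-31G(d)//B3LYP-D3(BJ)/def2-SVP, in electronic energy in the gas phase, lowers the barrier, counted from the separated molecules, by 1.1 kcal/mol. The third has another functional on that basis set: going from B3LYP-D3(BJ)/def2-SVP to M06-2X/6-31G(d)//B3LYP-D3(BJ)/def2-SVP, in electronic energy in the gas phase, moves the barrier, counted from the separated molecules, by 0.4 kcal/mol: the two values count as about the same. The fourth has the functional of the third with a different basis set: going from B3LYP-D3(BJ)/def2-SVP to M06-2X/def2-TZVP//B3LYP-D3(BJ)/def2-SVP, in electronic energy in the gas phase, raises the barrier, counted from the separated molecules, by 3.9 kcal/mol.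

What, then, are the barriers themselves? Computed on these structures, the step has a barrier that comes to 18.5 kcal/mol above the separated molecules, in electronic energy at B3LYP-D3(BJ)/def2-SVP in the gas phase. The first single point assigns it a barrier that comes to 25.6 kcal/mol above the separated molecules, in electronic energy at B3LYP/6-31G(d)//B3LYP-D3(BJ)/def2-SVP in the gas phase. For the second, the step has a barrier that comes to 17.4 kcal/mol above the separated molecules, in electronic energy at B3LYP-D3(BJ)/6-31G(d)//B3LYP-D3(BJ)/def2-SVP in the gas phase. The third yields a barrier that comes to 18.1 kcal/mol above the separated molecules, in electronic energy at M06-2X/6-31G(d)//B3LYP-D3(BJ)/def2-SVP in the gas phase. The fourth yields a barrier that comes to 22.4 kcal/mol above the separated molecules, in electronic energy at M06-2X/def2-TZVP//B3LYP-D3(BJ)/def2-SVP in the gas phase.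

What separates the furan and the aldehyde from the bridged product? The optimised minima give a reaction energy of 0.1 kcal/mol between the separate, relaxed molecules of the two sides, in electronic energy at B3LYP-D3(BJ)/def2-SVP in the gas phase. In the same order of levels, the first single point yields a reaction energy of 6.7 kcal/mol between the separate, relaxed molecules of the two sides, in electronic energy at B3LYP/6-31G(d)//B3LYP-D3(BJ)/def2-SVP in the gas phase. The second yields a reaction energy of -1.7 kcal/mol between the separate, relaxed molecules of the two sides, in electronic energy at B3LYP-D3(BJ)/6-31G(d)//B3LYP-D3(BJ)/def2-SVP in the gas phase. The third yields a reaction energy of -7.5 kcal/mol between the separate, relaxed molecules of the two sides, in electronic energy at M06-2X/6-31G(d)//B3LYP-D3(BJ)/def2-SVP in the gas phase. The fourth yields a reaction energy of -1.8 kcal/mol between the separate, relaxed molecules of the two sides, in electronic energy at M06-2X/def2-TZVP//B3LYP-D3(BJ)/def2-SVP in the gas phase.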